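Which bonds have to be made and which broken, and between which labelled atoms, can be read from the reaction as drawn: `[CH2:5]=[CH:8][CH:9]=[CH2:1].C[CH:4]=[S:3]>>C[C@H:4]1[CH2:5][CH:8]=[CH:9][CH2:1][S:3]1`. As drawn, from left to right, this step is a hetero-Diels-Alder reaction of a diene with a thiocarbonyl compound. C5-C4 forms between a methylene end of the diene and the thiocarbonyl carbon, and C1-S3 forms between the other methylene end and the sulfur. C4-S3, C5-C8 and C9-C1 each drop to a single bond, and C8-C9 rises to a double bond. The diene, `[CH2:5]=[CH:8][CH:9]=[CH2:1]`, is butadiene, an open chain of the four carbons C5, C8, C9 and C1. The thiocarbonyl compound, `C[CH:4]=[S:3]`, is ethanethial: C4 carries a methyl group and one hydrogen, and S3 has no other substituent. The product, `C[C@H:4]1[CH2:5][CH:8]=[CH:9][CH2:1][S:3]1`, is a dihydrothiopyran, a ring of six atoms with sulfur as its one heteroatom and one carbon-carbon double bond. In it C4 is a stereocentre, drawn in one configuration. By reaction energy is meant the difference between the separate, relaxed molecules of the two sides; one set of geometries, optimised at B3LYP-D3(BJ)/def2-SVP, serves both levels; electronic energies in the gas phase are used throughout. For this step the calculation gives a reaction energy of -41.3 kcal/mol at B3LYP-D3(BJ)/def2-SVP and of -36.3 kcal/mol at B3LYP-D3(BJ)/def2-TZVP: the reaction energy shifts by +5.0 kcal/mol. In this class, with 160 steps counted, the shift has a median of +5.4 kcal/mol, eight of ten from +4.4 kcal/mol to +6.3 kcal/mol; this step, one of those counted, lies inside that span. For a further step in this class, the class's rule gives that step's reaction energy at B3LYP-D3(BJ)/def2-TZVP as the one at B3LYP-D3(BJ)/def2-SVP plus 5.4 kcal/mol, give or take 1.0 kcal/mol (how far that span reaches from its median); the margin tells how well the one level can stand in for the other in this class, not how accurate either is. For this step the rule yields -41.3 kcal/mol plus 5.4 kcal/mol, that is -35.9 kcal/mol, where B3LYP-D3(BJ)/def2-TZVP gives -36.3 kcal/mol, 0.4 kcal/mol away, inside the margin; if the 5.4 kcal/mol is left out, the gap comes to 5.0 kcal/mol. This step's reaction energy is better taken from ωB97M-V/def2-TZVP, which on the same geometries gives -43.3 kcal/mol.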